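`Fc1ccccc1[C:2]1(c2ccccc2F)[N:1]=[N:8][CH2:9][S:3]1`

The bonds to account for are C9-N8 and N1-C2, both of which break in this reaction: `Fc1ccccc1[C:2]1(c2ccccc2F)[N:1]=[N:8][CH2:9][S:3]1>>Fc1ccccc1[C-:2](c1ccccc1F)[S+:3]=[CH2:9].[N:1]#[N:8]`.

As drawn, from left to right, this step is a loss of dinitrogen from a 2,5-dihydro-1,3,4-thiadiazole to a reactive thiocarbonyl ylide, which goes on to a thiirane in the Barton-Kellogg olefination.

What is the reactant? It is a five-membered ring that runs from C2 through N1, N8, C9 and S3 and closes back on C2. N1 and N8 are joined by a double bond; N1 is bonded to C2 and N8 to C9. The sulfur atom S3 stands between the two ring carbons. The reactant carries no formal charge.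

What sits at the two ring carbons? C2 has four bonds to atoms other than hydrogen: one to N1, one to S3 and one to each of two aryl rings. Each aryl ring is a phenyl ring with a fluorine atom on the carbon next to the point of attachment. C9 is a methylene carbon, with two hydrogens, and its other two bonds go to N8 and S3.

How many molecules does the step give? One molecule gives two. The two nitrogen atoms N1 and N8 become a molecule of dinitrogen, and N8-N1 rises to a triple bond.

What is new in the other product? The five-membered ring is open, leaving the chain C2, S3, C9. C9-S3 rises to a double bond, with C9 as a methylene end. S3 now bears a formal positive charge and C2 a formal negative charge, and the two charges leave this product neutral overall.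

Both barriers start from the reactant at its lowest located minimum; B3LYP-D3(BJ)/def2-SVP is the level of geometries, harmonic frequencies and energies alike; the gas is ideal, 1 atm, 298.15 K; in this class one molecule passes through the saddle point. To reach a free energy of activation the electronic barrier is corrected for zero-point energy, for thermal enthalpy and, through minus the temperature times its change, for entropy. This step has an electronic barrier of 19.8 kcal/mol; in free energy it stands at 17.7 kcal/mol: a correction of -2.1 kcal/mol. In the 36 steps counted for this class the median correction is -2.4 kcal/mol, four in five from -3.5 kcal/mol to -1.8 kcal/mol; this step's correction lies inside that range. A margin of 1.1 kcal/mol around the electronic barrier less 2.4 kcal/mol took in at least four in five of these steps: keep it for a further step. Applied here the rule yields 17.4 kcal/mol, the calculation 17.7 kcal/mol; that leaves 0.3 kcal/mol, which is inside the margin.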